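The groups on and next to the reacting atoms can be read off the reaction as drawn, `CCC[CH2:1][CH2:9][Se@:3](C)=[O:4]>>CCC[CH:1]=[CH2:9].C[Se:3][OH:4]`. The step drawn here, read from left to right, is a selenoxide syn elimination. The reactant `CCC[CH2:1][CH2:9][Se@:3](C)=[O:4]` is a single neutral molecule: a selenoxide that carries a straight five-carbon chain and a methyl group on selenium. Se3 has three drawn substituents: that methyl group, O4 through a double bond, and the chain through C9. Se3 is also drawn as a stereocentre, and no formal charge is drawn on Se3 or on O4. C9 is a methylene carbon whose two neighbours beyond its hydrogens are Se3 and C1. C1 is a methylene carbon too; it bears a propyl group, one unnamed hydrogen and the named hydrogen H1. The reacting atoms therefore make up a connected chain that runs C1, C9, Se3, O4, with H1 on its carbon end and O4 at its other end, three bonds away from C1.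

Two bonds break in this step: H1-C1 and C9-Se3. One bond forms: H1-O4. C1-C9 rises to a double bond, and Se3-O4 drops to a single bond. The propyl group and the methyl group on selenium keep their connections to C1 and Se3. Loss of C9-Se3 separates the carbon chain from selenium, so the one reactant gives two products. The alkene `[CH2:9]=[CH:1]CCC` has C1-C9 as its new double bond, with one hydrogen and the propyl group on C1 and two hydrogens on C9. In the selenium product `C[Se:3][OH:4]`, H1 is the new hydrogen on O4, and Se3 bears the methyl group and O4, with no stereocentre drawn. In this class one molecule passes through the saddle point; level, geometries and harmonic frequencies: B3LYP-D3(BJ)/def2-SVP; an ideal gas, 298.15 K, 1 atm; barriers count from the reactant at its lowest located minimum. From electronic to Gibbs free energy a barrier adds three changes: zero-point energy, thermal enthalpy, and entropy times minus the temperature. A correction of -4.7 kcal/mol leads from 19.6 kcal/mol in electronic energy to 14.9 kcal/mol in free energy. The entropy term alone comes to -0.8 kcal/mol: a single molecule keeps its translation and nearly all its rotation on the way to the saddle point. 69 reactions counted for the class: a median correction of -3.6 kcal/mol, four in five between -4.3 kcal/mol and -3.0 kcal/mol; here it lies under that range. Among these reactions a correction of -3.6 kcal/mol brought the electronic barrier to the one in free energy, within a margin of 0.7 kcal/mol, in at least four cases in five. For this reaction the median correction gives 16.0 kcal/mol, the computed barrier 14.9 kcal/mol: a gap of 1.1 kcal/mol, outside the margin.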